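The reactant end of the path holds two partners, `C=CC[N+:5](=[CH2:7])[O-:6]` and `CO/[CH:1]=[CH:2]/C#N`. In the first, N5 carries a formal positive charge and O6 a formal negative charge; N5 is joined to O6 by a single bond, to the methylene carbon C7 by a double bond, and to an allyl group by a single bond. In the second, C1 and C2 share a double bond; C1 bears the methoxy group and C2 the cyano group. Neither partner has a ring. The step is drawn as `C=CC[N+:5](=[CH2:7])[O-:6].CO/[CH:1]=[CH:2]/C#N>>C=CC[N:5]1[CH2:7][C@H:2](C#N)[C@@H:1](OC)[O:6]1`. The step drawn here, read from left to right, is a 1,3-dipolar cycloaddition of a nitrone to an alkene.

Two bonds form, C7-C2 and O6-C1. C7-N5 drops to a single bond, and C2-C1 drops to a single bond. Each new bond joins an end of the three-atom unit C7, N5, O6 to an end of the double bond of the second partner: C7 goes to C2, and O6 goes to C1. The drawn product holds a ring of five atoms, in the sequence N5, C7, C2, C1, O6, with the cyano group on C2, the methoxy group on C1 and the allyl group on N5. Formal charges are gone from N5 and O6 in that drawing. The transition state on this path is exo, with the cyano group as the reference group.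

Energies and bond orders come next. Here energies are given in electronic energy at B3LYP-D3(BJ)/def2-SVP in the gas phase and a barrier is counted from the complex of the two partners, unless something else is named. Likewise, bond orders are Wiberg bond orders in the IAO basis and charges are IAO charges. The atoms to watch on the path are C7 and C2 in one pair, O6 and C1 in the other. The point at 3% of the stretch of the path in which the bonds change has an electronic energy at B3LYP-D3(BJ)/def2-SVP in the gas phase of 3.1 kcal/mol above the complex of the two partners, with 2.79 Å for C7-C2 (bond order 0.04), 2.48 Å for O6-C1 (0.07).

Where does the transition state lie on this path? The transition state is reached at 51% of the stretch of the path in which the bonds change. How high is the saddle point? The calculation gives a barrier of 13.6 kcal/mol at B3LYP-D3(BJ)/def2-SVP in the gas phase, in electronic energy, above the complex of the two partners. Beside it stands a barrier of 15.9 kcal/mol at ωB97M-V/def2-TZVP//B3LYP-D3(BJ)/def2-SVP in the gas phase, in electronic energy, above the complex of the two partners. How far have the forming bonds come there by bond order? Early or late is judged here by the bond orders: on average the two forming bonds have come 39% of their way at the transition state (early under 40%, late over 60%), which makes it early; the place on the way, in per cent of the stretch, is a second measure. Which of C7-C2 and O6-C1 has come further at that point? At the transition state, O6-C1 and C7-C2 are about equally far along. Do these two bonds change together along the path, or one after the other? Along the path C7-C2 and O6-C1 change together. C7-C2 is half changed at 58% of the stretch of the path in which the bonds change, and O6-C1 is half changed at 59% of that stretch. The path runs in one stage.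

The same two pairs, C7 with C2 and O6 with C1, are the ones to read once more past the saddle point. The point at 74% of the stretch of the path in which the bonds change has an electronic energy at B3LYP-D3(BJ)/def2-SVP in the gas phase of 5.8 kcal/mol above the complex of the two partners, with 1.93 Å for C7-C2 (bond order 0.69), 1.78 Å for O6-C1 (0.65). The path goes on beyond the point at 74% of that stretch: the energy there is still 26.7 kcal/mol above the minimum at the product end of the path. The step has a -20.9 kcal/mol reaction energy at B3LYP-D3(BJ)/def2-SVP in the gas phase, in electronic energy, between the minima at the two ends of the path.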